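Read from the drawing, the reacting carbon of the diazo compound `c1ccc([CH:6]=[N+:2]=[N-:1])cc1`, C6, carries a phenyl group and one hydrogen and is bonded to N2, which in turn is bonded to the terminal N1; the alkyne `FC(F)(F)[C:7]#[CH:3]` has a trifluoromethyl group on C7 and one hydrogen on C3. The product side is the single molecule `FC(F)(F)[C:7]1=[CH:3][C@@H:6](c2ccccc2)[N:2]=[N:1]1`. As drawn, from left to right, this step is a 1,3-dipolar cycloaddition of a diazo compound to an alkyne. In the diazo compound, N2 bears a formal positive charge, N1 bears a formal negative charge, and C6 is doubly bonded to N2. The alkyne has its triple bond between C3 and C7, with the hydrogen at one end and the trifluoromethyl group at the other. The product is a neutral molecule built on a five-membered ring of three carbons and two nitrogens. The diazo compound supplies three of the ring atoms, C6, N2 and N1, and the alkyne supplies two, C3 and C7. Two bonds are new on the product side: C6-C3 forms between the phenyl-bearing carbon and the hydrogen-bearing end of the alkyne, and N1-C7 forms between the terminal nitrogen and the carbon bearing the trifluoromethyl group. As drawn, no bond breaks. C6-N2 drops to a single bond, and C3-C7 drops to a double bond. In the product, C6 is a stereocentre with four single bonds, to hydrogen, the phenyl group, N2 and C3, and it is drawn with one configuration. N1 and N2 carry no formal charge in the ring. The geometries come from B3LYP-D3(BJ)/def2-SVP and stay the same at both levels; the energies are electronic, in the gas phase; each reaction energy is taken between the separate, relaxed molecules of the two sides. The reaction energy of this step is -47.0 kcal/mol at B3LYP/def2-SVP, -53.0 kcal/mol at B3LYP-D3(BJ)/def2-SVP, a shift of -6.0 kcal/mol. Among the 479 steps counted for this class, the median shift is -7.3 kcal/mol, with eight of ten between -9.5 kcal/mol and -5.5 kcal/mol; this step, one of those counted, lies inside that span. For a further step in this class, the estimate of the reaction energy at B3LYP-D3(BJ)/def2-SVP is the value at B3LYP/def2-SVP less 7.3 kcal/mol, give or take 2.2 kcal/mol (how far that span reaches from its median); the margin is on the shift between the two levels alone, not on how accurate either level is. Applied to this step, the rule turns -47.0 kcal/mol into -54.3 kcal/mol (less 7.3 kcal/mol), against -53.0 kcal/mol at B3LYP-D3(BJ)/def2-SVP; the difference, 1.3 kcal/mol, is inside the margin.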